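`C[C:2]([CH:6]=[CH2:7])=[CH2:4].N#C[C:1]#[C:5]C#N`

Question: what does exchanging the methyl group on C2 of the diene for a chloro group do to the barrier of its cycloaddition to the dicyano alkyne, and what do the two transition states look like?

In both members the alkyne `N#C[C:1]#[C:5]C#N` carries a cyano group on each of its reacting carbons, C1 and C5. The diene is `[CH2:7]=[CH:6][C:2](=[CH2:4])C` in the methyl member and `[CH2:7]=[CH:6][C:2](=[CH2:4])Cl` in the chloro member. The varied group sits on C2, an inner carbon of the diene. C2 takes up no new bond itself, but it is the direct neighbour of C4 and of C6. Two bonds form, C7-C1 and C4-C5, and the reacting atoms make a ring of six atoms at the transition state. For the methyl member the whole change reads `C[C:2]([CH:6]=[CH2:7])=[CH2:4].N#C[C:1]#[C:5]C#N>>C[C:2]1=[CH:6][CH2:7][C:1](C#N)=[C:5](C#N)[CH2:4]1`.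

The forecaster reasoned that the two cyano groups make the alkyne poor in electrons, so that the donating power of the diene should decide the barrier. It reasoned that a methyl group on C2 would push electron density into the diene. Chlorine was expected to pull density out through the sigma frame and to give back only weakly from its lone pairs. The forecaster expected the methyl member to have the lower barrier, and it thought the gap would stay limited since the group acts from an inner position.

For the energies, the level is ωB97M-V/def2-TZVP//B3LYP-D3(BJ)/def2-SVP in the gas phase and the energies are given in electronic energy, unless something else is named; a barrier is counted from the separated molecules. On the order of the two barriers, the blind forecast that the methyl member would have the lower barrier holds: the barrier in electronic energy above the separated molecules at ωB97M-V/def2-TZVP//B3LYP-D3(BJ)/def2-SVP in the gas phase for the methyl member, 15.3 kcal/mol, is lower than that for the chloro member, 16.9 kcal/mol. The barrier in electronic energy above the separated molecules at ωB97M-V/def2-TZVP//B3LYP-D3(BJ)/def2-SVP in the gas phase of the chloro member lies 1.6 kcal/mol above that of the methyl member. The blind forecast of 1.5 kcal/mol for the gap by which the methyl member would lie below the other, both barriers taken in electronic energy above the separated molecules at ωB97M-V/def2-TZVP//B3LYP-D3(BJ)/def2-SVP in the gas phase, came out 0.1 kcal/mol too small, which counts as a hit.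

Now the two forming bonds, member by member. In the optimised saddle point, C7-C1 at the transition state of the methyl member, 2.36 Å, is longer than C4-C5, 2.27 Å. With chlorine on C2, C4-C5 at the transition state of the chloro member, 2.25 Å, is shorter than C7-C1, 2.39 Å. On how far the bonds have changed, the bond orders are of Wiberg's kind, in the IAO basis, at B3LYP-D3(BJ)/def2-SVP. Set side by side, the two members are about the same in the C7-C1 distance, the C4-C5 distance, the share of its change in bond order that C7-C1 has made and the share of its change in bond order that C4-C5 has made, all at the transition state. As to the place on the path, the transition state is early in both members. At the end of the step, the reaction energy in electronic energy between the separate, relaxed molecules of the two sides at ωB97M-V/def2-TZVP//B3LYP-D3(BJ)/def2-SVP in the gas phase for the methyl member, -72.2 kcal/mol, is lower than that for the chloro member, -70.9 kcal/mol. At the geometry's own level, the barrier in electronic energy above the separated molecules at B3LYP-D3(BJ)/def2-SVP in the gas phase for the methyl member, 10.8 kcal/mol, is lower than that for the chloro member, 12.6 kcal/mol.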